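The bonds to be made in `F[C:6]([CH:2]=[CH2:8])=[CH2:3].c1coc(C[CH:5]=[O:9])c1>>F[C:6]1=[CH:2][CH2:8][C@H:5](Cc2ccco2)[O:9][CH2:3]1` are C8-C5 and C3-O9. No bond is drawn as broken. C5-O9 drops to a single bond, C8-C2 drops to a single bond and C6-C3 drops to a single bond, while C2-C6 rises to a double bond. The diene `[CH2:8]=[CH:2][C:6](=[CH2:3])F` offers its two ends, C3 and C8, and `[O:9]=[CH:5]Cc1ccco1` offers the carbon and the oxygen of its aldehyde group, C5 and O9. The step drawn here, read from left to right, is a hetero-Diels-Alder reaction of a diene with a heterodienophile. With C8 bonded to C5 and C3 bonded to O9, a ring closes through C6, C2, C8, C5, O9 and C3, six atoms in the drawn product `F[C:6]1=[CH:2][CH2:8][C@H:5](Cc2ccco2)[O:9][CH2:3]1`. Fluorine stays on C6, and C5 keeps the methylene group that carries the furan ring, which is drawn alike on both sides. The saddle point was optimised at B3LYP-D3(BJ)/def2-SVP in the gas phase, as were the minima on both sides; at the saddle point the reacting atoms form a ring of six atoms, and the shape is endo. The levels B3LYP-D3(BJ)/6-31G(d) and ωB97X-D/6-311+G(d,p) enter as single points on those geometries. Two questions stand open. What does going from the geometry's own level to each of the others do to the barrier? And how high is the barrier at each of the three levels? Unless the sentence names something else, read every energy as electronic energy at B3LYP-D3(BJ)/def2-SVP in the gas phase and every barrier as measured from the separated molecules.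

The first level to take keeps the functional and changes the basis set. Going from B3LYP-D3(BJ)/def2-SVP to B3LYP-D3(BJ)/6-31G(d)//B3LYP-D3(BJ)/def2-SVP, in electronic energy in the gas phase, lowers the barrier, counted from the separated molecules, by 1.3 kcal/mol. The second level changes both the functional and the basis set. Going from B3LYP-D3(BJ)/def2-SVP to ωB97X-D/6-311+G(d,p)//B3LYP-D3(BJ)/def2-SVP, in electronic energy in the gas phase, raises the barrier, counted from the separated molecules, by 4.0 kcal/mol. The barriers themselves come next, in the same order of levels, with the geometry's own level at the head. With the saddle point and the minima on both sides kept as optimised at B3LYP-D3(BJ)/def2-SVP, the barrier in electronic energy above the separated molecules in the gas phase comes to 21.5 kcal/mol at B3LYP-D3(BJ)/def2-SVP, 20.2 kcal/mol at B3LYP-D3(BJ)/6-31G(d) and 25.5 kcal/mol at ωB97X-D/6-311+G(d,p).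

Each level also gives an energy for the whole step, with the separate diene and aldehyde on one side and the ring on the other. The calculation assigns the step a reaction energy of -26.8 kcal/mol at B3LYP-D3(BJ)/def2-SVP in the gas phase, in electronic energy, between the separate, relaxed molecules of the two sides. Next comes a reaction energy of -27.3 kcal/mol at B3LYP-D3(BJ)/6-31G(d)//B3LYP-D3(BJ)/def2-SVP in the gas phase, in electronic energy, between the separate, relaxed molecules of the two sides. Third comes a reaction energy of -28.1 kcal/mol at ωB97X-D/6-311+G(d,p)//B3LYP-D3(BJ)/def2-SVP in the gas phase, in electronic energy, between the separate, relaxed molecules of the two sides.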